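`Cc1cc(C(C)C)c[n:9][c:7]1[N:4]=[N+:3]=[N-:8]`

Look at the pyridine as drawn. N9 is the ring nitrogen, and its neighbour C7 carries the azide chain of N4, N3 and N8, with N8 at the free end. The other neighbour of C7 is a ring carbon bearing a methyl group, and an isopropyl group sits on the ring as well. As drawn: `Cc1cc(C(C)C)c[n:9][c:7]1[N:4]=[N+:3]=[N-:8]>>Cc1cc(C(C)C)c[n:9]2[c:7]1[n:4][n:3][n:8]2`. One bond is new: N9-N8 forms, and nothing is drawn as breaking. The product has a five-membered ring fused to the six-membered one. As drawn, from left to right, this step is an azide-tetrazole ring closure.

What would a chemist reason from the drawing alone? The forecaster reasoned that the azide had to bend toward N9 before the new ring paid anything back. It thought the methyl group would bias the azide toward the side of N9 and keep the cost of getting ready low. The forecaster argued that the methyl and isopropyl groups would feed a little electron density to N9 and make it a better attacker. That should trim the barrier slightly. At the transition state the forming bond should still be long compared with the finished one, with the azide already bent toward the ring.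

So how far has the ring closed at the saddle point? A word on the terms comes first: by bond order is meant the Wiberg bond order in the IAO basis, by charge the IAO charge, at B3LYP-D3(BJ)/def2-SVP. The optimised structure has N9-N8 measuring 2.00 Å at the transition state, and the finished ring has N9-N8 measuring 1.35 Å at the product end of the path. On the length of this bond at the saddle point, the blind forecast of 1.98 Å for N9-N8 at the transition state proved 0.02 Å too short, which counts as a hit. The calculation also shows an N9-N8 bond order of 0.44, and N9-N8 has covered 35% of the way to its product bond order. The azide chain takes part too, with a C7-N4 bond order of 1.16 and an N3-N8 bond order of 2.10. The saddle point is early, and the path has a single stage.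

Now for the height of the climb, the figure a bench chemist asks for. Unless something else is named, an energy here is an electronic energy at ωB97M-V/def2-TZVP on geometries from B3LYP-D3(BJ)/def2-SVP in the gas phase and a barrier is counted from the minimum at the reactant end of the path. The climb comes out as a 19.3 kcal/mol barrier above the minimum at the reactant end of the path, in electronic energy at ωB97M-V/def2-TZVP//B3LYP-D3(BJ)/def2-SVP in the gas phase. The blind forecast of 21.0 kcal/mol for the barrier in electronic energy above the minimum at the reactant end of the path at ωB97M-V/def2-TZVP//B3LYP-D3(BJ)/def2-SVP in the gas phase proved 1.7 kcal/mol too high, which counts as a hit. A polar continuum can be tried on the same step: going from the gas phase to the SMD (solvation model based on density) continuum model of acetonitrile at B3LYP-D3(BJ)/def2-SVP, in electronic energy, lowers the barrier, counted from the reactant at its lowest located minimum, by 1.9 kcal/mol. Where does the step end? The product end comes with a reaction energy of -6.5 kcal/mol between the minima at the two ends of the path, in electronic energy at ωB97M-V/def2-TZVP//B3LYP-D3(BJ)/def2-SVP in the gas phase.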